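Notes to self on the hydroxyl shift in `C#CC(O)C#C`. What the forecaster could see: the two structures, the list of bonds that change, and the questions asked. What it could not see: any number from the calculation. So everything in the next paragraphs is reasoning from drawings alone.

The drawings first. The labelled reaction is `C#C[CH:8]([C:3]#[CH:4])[OH:1]>>C#C[CH:8]=[C:3]=[CH:4][OH:1]`. In the reactant O1 is bonded to C8, the saturated carbon that carries both ethynyl groups. In the product O1 is bonded to C4, the terminal carbon of what was one of those ethynyl groups. O1-C4 forms and O1-C8 breaks. The triple bond C3-C4 drops to a double bond, and C8-C3 rises to a double bond, so C8, C3 and C4 make up an allene in the product. The hydrogen on O1 stays on O1 on both sides, and the other ethynyl group on C8 is drawn the same on both sides. The reacting atoms O1, C8, C3 and C4 form a ring of four atoms at the transition state.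

Now the forecast. The forecaster pictured O1 bridging C8 and C4 in a compact four-membered arrangement, with both carbon-oxygen bonds expected to be partial. The forecaster reasoned that a shift of a heavy atom over a three-carbon unsaturated unit should be orbitally disfavoured. It reasoned that the alkyne would have to bend severely, but mistakenly put this down to C3 taking on allene character: an allene is linear too, and the bend is needed for O1 to bridge C8 and C4. The forecaster thought the second ethynyl group might help somewhat by conjugating with the developing allene, but it thought that this could not remove the cost of the four-centre geometry. The hydroxyl hydrogen was expected to give no help. The forecaster concluded that the barrier should be very high. On position, the forecaster argued that the oxygen would sit almost symmetrically between its two carbons, so the geometry should be balanced. The forecaster judged the transition state to be central. For the lengths it expected the forming bond to be the somewhat shorter of the two and the breaking bond the somewhat longer.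

Next, what the numbers rest on.

Bond orders (Wiberg, IAO basis) and IAO charges are ours, at B3LYP-D3(BJ)/def2-SVP on the geometries of the data set of Grambow, Pattanaik and Green, as is any energy named at that level. The saddle point and the energies at B97-D3/def2-mSVP are that set's own: electronic energies in the gas phase, each side as the set optimised it. The set checked that the motion of the imaginary mode fits the bonds that change, and it reports no path followed down from the saddle point.

Geometry of the saddle point comes before the energies. For reference, the calculation gives O1-C8 at 1.43 Å in the reactant and O1-C4 at 1.38 Å in the product. On the two carbon-oxygen contacts in the four-membered ring: O1-C4 at the transition state, 1.83 Å, and O1-C8, 1.81 Å, are about the same. In bond-order terms the calculation gives a bond order of 0.51 for O1-C4 at the transition state and a bond order of 0.58 for O1-C8. On the share of change: O1-C4 stands at 47% of its change in bond order, and O1-C8 stands at 40% of its change in bond order. The carbon skeleton shows a bond order of 2.18 for C3-C4 and a bond order of 1.16 for C8-C3. The calculation also gives a synchronicity of 0.92 at the transition state. For the migrating oxygen it gives a charge of -0.51 e on O1 in the reactant and a charge of -0.51 e on O1 at the transition state.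

Then the energies. The calculation gives a barrier of 56.6 kcal/mol above the reactant. For the step as a whole it gives a -13.2 kcal/mol reaction energy. For the back reaction it gives a reverse barrier above the product that comes to 69.7 kcal/mol.

The verdicts, item by item. On the barrier: the blind forecast of 58.0 kcal/mol for the barrier lies 1.4 kcal/mol over the calculated value and counts as a hit. On the position of the transition state: the blind forecast that the transition state would be central holds: the transition state is central. On the forming bond: the blind forecast of 1.93 Å for O1-C4 at the transition state is 0.10 Å longer than the calculated value and counts as a hit. On the breaking bond: the forecast of 1.98 Å for O1-C8 is 0.17 Å longer than the calculated value. A second calculation, at the more reliable ωB97M-V/def2-TZVP//B3LYP-D3(BJ)/def2-SVP, gives this step a forward barrier of 65.5 kcal/mol.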